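Which bonds have to be made, and which have to go, in `CC(=O)[N-:2][N+:9](C)=[CH2:5].Br[C:4]#[CH:1]>>CC(=O)[N:2]1[N:9](C)[CH2:5][C:4](Br)=[CH:1]1`?

The step drawn here, read from left to right, is a 1,3-dipolar cycloaddition of an azomethine imine to an alkyne. Two bonds have to be made: C5-C4 and N2-C1. Neither exists on the left-hand side, and both stand in the product. No pair of bonded atoms comes apart altogether; what goes is one bond of a multiple bond in each reactant. C5-N9, a double bond in the azomethine imine, drops to a single bond. C4-C1, a triple bond in the alkyne, is a double bond on the product side.

Now take the molecules one at a time. The azomethine imine `[CH2:5]=[N+:9](C)[N-:2]C(C)=O` is an open chain with N2 and C5 as its two ends and N9 between them. N2 carries the formal negative charge and an acetyl group, N9 carries the formal positive charge and a methyl group, and C5 is a methylene end with two hydrogens. The alkyne `[CH:1]#[C:4]Br` is bromoacetylene: C4 bears the bromine and C1 bears one hydrogen. The product `CC(=O)N1C=C(Br)CN1C` is a neutral five-membered ring made of two adjacent nitrogens and three carbons.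

Each reaction energy is taken between the separate, relaxed molecules of the two sides; the geometries come from B3LYP-D3(BJ)/def2-SVP and stay the same at both levels; the energies are electronic, in the gas phase. This step's reaction energy reads -67.6 kcal/mol at B3LYP-D3(BJ)/def2-SVP and -66.1 kcal/mol at ωB97M-V/def2-TZVP: a shift of +1.5 kcal/mol. For this class (137 counted steps), the median shift is +1.7 kcal/mol and eight of ten fall between +0.7 kcal/mol and +2.8 kcal/mol; this step, one of those counted, lies inside that span. On a further step of the class, the reaction energy at ωB97M-V/def2-TZVP is estimated as the one at B3LYP-D3(BJ)/def2-SVP plus 1.7 kcal/mol, allowing 1.1 kcal/mol (how far the span above reaches from its median); what the margin covers is the shift's spread among the counted steps, not the error of either level. For this step the rule yields -67.6 kcal/mol plus 1.7 kcal/mol, that is -65.9 kcal/mol; at ωB97M-V/def2-TZVP the calculation gives -66.1 kcal/mol; the difference, 0.2 kcal/mol, is inside the margin.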